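`CC(C)[CH:8]=[C:3]=O.CC(C)[CH:2]=[C:5]=O`

Which bonds have to be made, and which have to change, between C8, C3, C2 and C5 in the reaction `CC(C)[CH:8]=[C:3]=O.CC(C)[CH:2]=[C:5]=O>>CC(C)[C@@H:8]1[C:3](=O)[C@@H:2](C(C)C)[C:5]1=O`?

The step drawn here, read from left to right, is a [2+2] cycloaddition of two ketenes to a cyclobutane-1,3-dione.

Two bonds form: C8-C5 and C3-C2. C8-C3 drops to a single bond, and C2-C5 drops to a single bond. Nothing leaves either molecule: every atom of the two ketenes stands in the product.

The two starting molecules are one compound, a ketene with an isopropyl group on its terminal carbon, written twice with different labels. In one molecule, C8 carries one hydrogen and the isopropyl group and is doubly bonded to C3, and C3 carries a doubly bonded oxygen and no hydrogen. In the other molecule, C2 has the place of C8 and C5 the place of C3: C2 carries one hydrogen and the isopropyl group and is doubly bonded to C5, and C5 carries the doubly bonded oxygen.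

The new bonds link the molecules in a definite way. C8-C5 joins an isopropyl-bearing carbon to an oxygen-bearing carbon, and C3-C2 joins an oxygen-bearing carbon to an isopropyl-bearing carbon. Neither new bond joins two oxygen-bearing carbons or two isopropyl-bearing carbons. Both carbon-oxygen double bonds stay double as drawn, and the isopropyl groups take part in no bond change.

What is new in the product is a four-membered carbon ring that runs C8, C3, C2, C5, with single bonds all round. C3 and C5 are ketone carbons opposite one another across it, while C8 and C2, also opposite one another, each bear one hydrogen, one isopropyl group and two ring bonds.

In this class two molecules meet at the saddle point; level, geometries and harmonic frequencies: B3LYP-D3(BJ)/def2-SVP, gas phase; both barriers count from the separated molecules.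

The energy that vibrations keep at absolute zero, the zero-point energy, differs between starting point and saddle point: that difference is added.

The barrier goes from 12.8 kcal/mol in electronic energy to 14.1 kcal/mol with zero-point energy: by +1.3 kcal/mol.

99 reactions counted for the class: a median correction of +1.2 kcal/mol, four in five between +0.7 kcal/mol and +1.7 kcal/mol.

Adding 1.2 kcal/mol to the electronic barrier of each of these reactions gave the one with zero-point energy to within 0.5 kcal/mol in at least four cases in five: the margin to keep.

For this reaction the sum is 14.0 kcal/mol, the computed barrier 14.1 kcal/mol: a gap of 0.1 kcal/mol, inside the margin.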